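`[H]/[O+:2]=[C-:4]\[CH:9](C(=O)O)[CH2:6]N`

What barrier does this step have in two kinds of calculation, and what do I allow for on a next step of its class?

The bond to make is C6-C4 and the bond to break is C6-C9, in this reaction: `[H]/[O+:2]=[C-:4]\[CH:9](C(=O)O)[CH2:6]N>>N[CH2:6]/[C:4]([OH:2])=[CH:9]/C(=O)O`. A class here gathers steps in which the same bonds change; in this step a carbon-carbon bond forms, a carbon-carbon bond breaks, a carbon-carbon single bond becomes a double bond and a carbon-oxygen double bond becomes a single bond; its fellow members are steps that start from one molecule, from a public data set, recomputed here. In the steps of one class the same bonds change and the same ones share an atom; the members have at most 10 non-hydrogen atoms.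

Let us take the reactant atom by atom. O2 carries a hydrogen and a formal positive charge, and it is drawn with a double bond to C4, which carries a formal negative charge. C4 has two neighbours, O2 and C9, and bears no hydrogen. C9 is a saturated carbon with one hydrogen, a carboxylic acid group and the methylene carbon C6, and C6 bears an amino group. In this one step, C6 passes with its amino group from C9 to C4. C4-O2 drops to a single bond, C4-C9 rises to a double bond, and both formal charges are gone. At the saddle point C4, C6 and C9 form a three-membered ring, with O2 outside it. The product is an enol: C4 now bears a hydroxyl group, the aminomethyl group and a double bond to C9, and C9 keeps its hydrogen and its carboxylic acid group.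

On geometries from B3LYP-D3(BJ)/def2-SVP throughout: electronic energies in the gas phase, with barriers from the minimum at the reactant end of the path. At M06-2X/def2-TZVP this step's barrier is 28.0 kcal/mol, at ωB97M-V/def2-TZVP 29.4 kcal/mol: a move by +1.4 kcal/mol. For that change the class's median is +1.8 kcal/mol over 62 steps computed alike; eight of ten lie between +1.2 kcal/mol and +3.1 kcal/mol; this step lies inside that span. Take the barrier at M06-2X/def2-TZVP of a next step computed alike and add the median of its class; the barrier at ωB97M-V/def2-TZVP should lie within 1.3 kcal/mol of that: the sum lay that near in eight of ten or more of the steps counted. Left as it stands, this step's 28.0 kcal/mol at M06-2X/def2-TZVP lies 1.4 kcal/mol from its barrier at ωB97M-V/def2-TZVP; once the median is added the distance is 0.4 kcal/mol (the sum: 29.8 kcal/mol): within the allowance. This step belongs to the 62 steps counted.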